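In `CC[C:5]#[N+:6][CH2-:2]` the reacting end C2 is a methylene carbon drawn with a negative formal charge, joined to the positively charged N6, which holds a triple bond to C5; C5 in turn bears an ethyl group. In `CCS[CH:7]=[CH2:3]` the double bond runs between C7, which carries the ethylsulfanyl group, and the unsubstituted methylene carbon C3. The product `CCS[C@H:7]1[C:5](CC)=[N:6][CH2:2][CH2:3]1` is a five-membered ring. To reach it, C5-C7 forms and C2-C3 forms, so the ethyl-bearing carbon becomes the neighbour of the sulfur-bearing carbon, and the two methylene carbons are joined to each other. C7-C3 drops to a single bond, and the formal charges of the first molecule are gone in the ring, where N6 holds a double bond to C5.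

How high is the saddle point of this ring closure, and how does the answer depend on the level named with it? One convention has to be fixed at the outset: barriers are counted from the separated molecules; unless something else is named they are given in electronic energy, in the gas phase, at B3LYP-D3(BJ)/def2-SVP. All stationary points were optimised at that level, and every other level enters as a single point on those structures. On its own geometries, the optimisation level yields a 1.3 kcal/mol barrier in electronic energy above the separated molecules at B3LYP-D3(BJ)/def2-SVP in the gas phase. For the energy of the whole step it returns a -72.1 kcal/mol reaction energy in electronic energy between the separate, relaxed molecules of the two sides at B3LYP-D3(BJ)/def2-SVP in the gas phase.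

What do the remaining levels make of the same saddle point? Taken in the order of their names, the next entry is a 3.2 kcal/mol barrier in electronic energy above the separated molecules at M06-2X/6-311+G(d,p)//B3LYP-D3(BJ)/def2-SVP in the gas phase. Against the starting level, going from B3LYP-D3(BJ)/def2-SVP to M06-2X/6-311+G(d,p)//B3LYP-D3(BJ)/def2-SVP, in electronic energy in the gas phase, raises the barrier, counted from the separated molecules, by 1.9 kcal/mol. The accompanying value for the step is a -76.8 kcal/mol reaction energy in electronic energy between the separate, relaxed molecules of the two sides at M06-2X/6-311+G(d,p)//B3LYP-D3(BJ)/def2-SVP in the gas phase.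

Two further levels share a name and differ in basis set. With the first of them the calculation finds a 0.0 kcal/mol barrier in electronic energy above the separated molecules at PBE0-D3(BJ)/def2-SVP//B3LYP-D3(BJ)/def2-SVP in the gas phase; here going from B3LYP-D3(BJ)/def2-SVP to PBE0-D3(BJ)/def2-SVP//B3LYP-D3(BJ)/def2-SVP, in electronic energy in the gas phase, lowers the barrier, counted from the separated molecules, by 1.2 kcal/mol. With the second basis set the result is a 1.7 kcal/mol barrier in electronic energy above the separated molecules at PBE0-D3(BJ)/def2-TZVP//B3LYP-D3(BJ)/def2-SVP in the gas phase, and going from B3LYP-D3(BJ)/def2-SVP to PBE0-D3(BJ)/def2-TZVP//B3LYP-D3(BJ)/def2-SVP, in electronic energy in the gas phase, moves the barrier, counted from the separated molecules, by 0.4 kcal/mol, which counts as about the same.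

The remaining level contributes a 3.7 kcal/mol barrier in electronic energy above the separated molecules at ωB97X-D/def2-SVP//B3LYP-D3(BJ)/def2-SVP in the gas phase. As for its displacement, going from B3LYP-D3(BJ)/def2-SVP to ωB97X-D/def2-SVP//B3LYP-D3(BJ)/def2-SVP, in electronic energy in the gas phase, raises the barrier, counted from the separated molecules, by 2.4 kcal/mol.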